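Bonds to make and break in `[CH2:6]=[O+:2][O-:8].Clc1cccc([CH:4]=[CH2:3])c1>>Clc1cccc([C@@H:4]2[O:8][O:2][CH2:6][CH2:3]2)c1`: C6-C3 and O8-C4 are new on the product side, C6-O2 drops to a single bond, C3-C4 drops to a single bond, and no pair of bonded atoms ends up apart. The step drawn here, read from left to right, is a 1,3-dipolar cycloaddition of a carbonyl oxide to an alkene. The carbonyl oxide `[CH2:6]=[O+:2][O-:8]` is a chain of three heavy atoms: C6, O2, O8. C6 is a methylene end with two hydrogens, double-bonded to O2, which carries the formal plus charge; O8 is the terminal oxygen and carries the formal minus charge. Its partner `[CH2:3]=[CH:4]c1cccc(Cl)c1` is a benzene ring with chlorine and a vinyl group meta to each other. In the vinyl group, C3 is the terminal methylene with two hydrogens, and C4 is the inner carbon, bearing one hydrogen and the aryl ring. The product `Clc1cccc([C@H:4]2[CH2:3][CH2:6][O:2][O:8]2)c1` is a neutral molecule: a five-membered ring with two neighbouring oxygens and the chlorinated aryl ring as its one substituent. Going round from the aryl-bearing carbon, the ring reads C4, O8, O2, C6, C3. O2 and O8 each have two single bonds and no formal charge there, and C6 and C3 are neighbouring methylene groups. C4 is a stereocentre in the drawn product, with one configuration given. By reaction energy is meant the difference between the separate, relaxed molecules of the two sides; all energies are electronic energies in the gas phase; the two levels differ in how the energy is computed, not in the structures: the geometries are those of B3LYP-D3(BJ)/def2-SVP. This step's reaction energy reads -65.9 kcal/mol at B3LYP-D3(BJ)/def2-SVP and -59.2 kcal/mol at B3LYP-D3(BJ)/def2-TZVP: the reaction energy shifts by +6.7 kcal/mol. Among the 241 steps counted for this class, the median shift is +7.1 kcal/mol and eight of ten fall between +6.5 kcal/mol and +8.1 kcal/mol; this step, one of those counted, lies inside that span. Given a further step of the class, the class's rule gives that step's reaction energy at B3LYP-D3(BJ)/def2-TZVP as the one at B3LYP-D3(BJ)/def2-SVP plus 7.1 kcal/mol, allowing 1.0 kcal/mol, that span's farthest reach from its median; it is the shift's spread that the margin measures: how near either level comes to the true value is another matter. On this step: -65.9 kcal/mol plus 7.1 kcal/mol gives -58.8 kcal/mol, against -59.2 kcal/mol at B3LYP-D3(BJ)/def2-TZVP; the difference, 0.4 kcal/mol, is inside the margin. This step's reaction energy is better taken from ωB97M-V/def2-TZVP, which on the same geometries gives -70.2 kcal/mol.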